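Notes to self on `CN(C)[C:4](=[CH2:2])[O:5][CH2:7]/[CH:8]=[CH:9]/OC(F)(F)F>>CN(C)[C:4]([CH2:2][C@H:9](OC(F)(F)F)[CH:8]=[CH2:7])=[O:5]`. Start with what hangs on the reacting atoms as drawn. C4 carries the dimethylamino group and is double-bonded to the methylene C2. O5 links C4 to the methylene C7. C9, the outer end of the C8-C9 alkene, carries the trifluoromethoxy group. Going from `[CH2:2]=[C:4]([O:5][CH2:7]/[CH:8]=[CH:9]/OC(F)(F)F)N(C)C` to `[CH2:7]=[CH:8][C@H:9]([CH2:2][C:4](=[O:5])N(C)C)OC(F)(F)F`, C2-C9 forms and O5-C7 breaks. C4-O5 rises to a double bond and C2-C4 drops to a single bond. C7-C8 rises to a double bond and C8-C9 drops to a single bond. The reacting atoms form a ring of six atoms at the transition state, and its shape is a chair.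

What would one say about the energies with the structures alone? The forecaster reasoned that the dimethylamino group on C4 pushes electron density toward C2 and steadies positive character growing at C4. It thought that this should put the climb under that of a plain allyl vinyl ether. The forecaster argued that the trifluoromethoxy group on C9 should cost something, since a lone pair on the attacked carbon and inductive pull there would both be mildly unfavourable. For the reaction energy, the forecaster reasoned that a carbon-oxygen single bond and a carbon-carbon double bond are traded for a carbon-carbon single bond and a strong amide carbonyl. It expected a strongly downhill step, further downhill than an ester analogue would be.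

Convention for everything below: energies are given in electronic energy at ωB97M-V/def2-TZVP//B3LYP-D3(BJ)/def2-SVP in the gas phase, unless something else is named, and a barrier is counted from the reactant at its lowest located minimum. In that convention the chair saddle point comes with a 26.0 kcal/mol barrier in electronic energy above the reactant at its lowest located minimum at ωB97M-V/def2-TZVP//B3LYP-D3(BJ)/def2-SVP in the gas phase. On the height of the climb, the blind forecast of 25.0 kcal/mol for the barrier in electronic energy above the reactant at its lowest located minimum at ωB97M-V/def2-TZVP//B3LYP-D3(BJ)/def2-SVP in the gas phase lies 1.0 kcal/mol under the calculated value and counts as a hit. The two sides of the step are separated by a reaction energy in electronic energy between the separate, relaxed molecules of the two sides at ωB97M-V/def2-TZVP//B3LYP-D3(BJ)/def2-SVP in the gas phase that comes to -33.9 kcal/mol. The blind forecast of -25.0 kcal/mol for the reaction energy in electronic energy between the separate, relaxed molecules of the two sides at ωB97M-V/def2-TZVP//B3LYP-D3(BJ)/def2-SVP in the gas phase lies 8.9 kcal/mol over the calculated value.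

Now the starting point of the count. Taking the path's own reactant end as zero, the calculation has a 24.5 kcal/mol barrier in electronic energy above the minimum at the reactant end of the path at ωB97M-V/def2-TZVP//B3LYP-D3(BJ)/def2-SVP in the gas phase.

Next, the level of theory on fixed geometries: with the saddle point and the minima on both sides kept as optimised at B3LYP-D3(BJ)/def2-SVP, the barrier in electronic energy above the reactant at its lowest located minimum in the gas phase comes to 19.8 kcal/mol at B3LYP-D3(BJ)/def2-SVP, 22.9 kcal/mol at B3LYP/6-31G(d), 22.1 kcal/mol at PBE0-D3(BJ)/def2-SVP, 25.0 kcal/mol at ωB97X-D/6-311+G(d,p) and 26.0 kcal/mol at ωB97M-V/def2-TZVP. Against the geometry's own level, going from B3LYP-D3(BJ)/def2-SVP to PBE0-D3(BJ)/def2-SVP//B3LYP-D3(BJ)/def2-SVP, in electronic energy in the gas phase, raises the barrier, counted from the reactant at its lowest located minimum, by 2.4 kcal/mol. Likewise, going from B3LYP-D3(BJ)/def2-SVP to B3LYP/6-31G(d)//B3LYP-D3(BJ)/def2-SVP, in electronic energy in the gas phase, raises the barrier, counted from the reactant at its lowest located minimum, by 3.2 kcal/mol. Then going from B3LYP-D3(BJ)/def2-SVP to ωB97X-D/6-311+G(d,p)//B3LYP-D3(BJ)/def2-SVP, in electronic energy in the gas phase, raises the barrier, counted from the reactant at its lowest located minimum, by 5.2 kcal/mol.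

Finally the medium. For acetonitrile, going from the gas phase to the SMD (solvation model based on density) continuum model of acetonitrile at B3LYP-D3(BJ)/def2-SVP, in electronic energy, moves the barrier, counted from the reactant at its lowest located minimum, by 0.1 kcal/mol, which counts as about the same. For toluene, going from the gas phase to the SMD (solvation model based on density) continuum model of toluene at B3LYP-D3(BJ)/def2-SVP, in electronic energy, moves the barrier, counted from the reactant at its lowest located minimum, by 0.2 kcal/mol, which counts as about the same.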